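The groups at the reacting atoms can be read from the reaction as drawn: `Clc1ccccc1[C:7]#[N+:2][O-:9].C[C:5](C)=[CH2:3]>>C[C:5]1(C)[O:9][N:2]=[C:7](c2ccccc2Cl)[CH2:3]1`. On one side stands the nitrile oxide `Clc1ccccc1[C:7]#[N+:2][O-:9]`. Its carbon C7 bears an aryl group, a benzene ring with a chlorine on the ring carbon next to the one bonded to C7, and C7 carries no hydrogen. C7 is triply bonded to N2, which bears a formal positive charge. N2 is singly bonded to O9, which bears a formal negative charge and has no other substituent. On the other side stands the alkene `C[C:5](C)=[CH2:3]`. Its two doubly bonded carbons differ: C3 is a methylene end with two hydrogens, whereas C5 carries two methyl groups and no hydrogen.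

The step drawn here, read from left to right, is a 1,3-dipolar cycloaddition of a nitrile oxide to an alkene.

Two new bonds join the ends of the two molecules. C7-C3 forms between the carbon with the aryl group and the methylene end. O9-C5 forms between the oxygen and the carbon with the two methyl groups. No bond is drawn as breaking in this step. C3-C5 drops to a single bond. C7-N2, drawn triple in the nitrile oxide, is drawn double in the product `C[C:5]1(C)[O:9][N:2]=[C:7](c2ccccc2Cl)[CH2:3]1`. O9-N2 is drawn single on both sides, and the two formal charges are absent from the product. The product contains a five-membered ring, which runs through C5, O9, N2, C7 and C3 and back to C5. In that ring, C5 keeps both methyl groups and is bonded to O9 and C3. C3 is a ring methylene group between C7 and C5, and C7 keeps the aryl group and is doubly bonded to N2. The chlorine and the methyl groups take part in none of the bond changes. At the saddle point, the reacting atoms C7, N2, O9, C5 and C3 form a ring of five atoms.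

At B3LYP-D3(BJ)/def2-SVP in the gas phase: electronic energies, counted from the complex of the two partners; a bond's progress is the share made of its change in Wiberg bond order between the path's two ends. The step has a barrier of 15.9 kcal/mol and a reaction energy of -34.8 kcal/mol. The saddle point in numbers: C7-C3 2.22 Å (bond order 0.30) and O9-C5 2.39 Å (bond order 0.18). At the saddle point the two forming bonds have come 26% of their way on the mean; its class, 1,461 steps computed alike, has a median of 26%, with eight of ten from 21% to 31%: this step lies inside that span. Of these steps the half with a reaction energy of -34.6 kcal/mol or under has its saddle points at a median of 24%, the other half at 29%: in this class the bonds have come less far at the saddle points of the more downhill steps; this step is of the more downhill half. The 87 classes computed alike, cut in three by their median reaction energies: in the most downhill third (-107.9 kcal/mol to -31.5 kcal/mol) the classes' saddle points lie at a median of 27%, in the middle third at 39%, in the third at the uphill end (-9.5 kcal/mol to +39.7 kcal/mol) at 51%; this step's class, at -34.6 kcal/mol, is of the first third; for related steps textbooks know this direction, the more downhill the earlier the saddle point, as the Hammond postulate. A next step of this step's class has 5 points to allow for around the class's median: eight of ten or more of its steps keep within that; less far the more downhill that next step is. For steps of this kind the more reliable ωB97M-V/def2-TZVP puts the reaction energy about 10 kcal/mol lower than B3LYP-D3(BJ)/def2-SVP does, which would make it about -45 kcal/mol for this step. At ωB97M-V/def2-TZVP the median reaction energy for this step's class would be about -45 kcal/mol in place of -34.6 kcal/mol.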